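What do people mean by "the barrier" of this step, when one saddle point can be quoted as several numbers?

Start with the drawing: `C/[CH:5]=[N+:4](/C)[O-:2].O=[N+]([O-])[C:7]1=[CH:1]CCC1>>C[C@H:5]1[N:4](C)[O:2][C@:7]2([N+](=O)[O-])CCC[C@H:1]12`. In the first molecule, C5 carries a methyl group and one hydrogen and is double-bonded to N4. N4 carries a second methyl group and the positive charge, and O2 beside it carries the negative charge. The second molecule is a five-membered ring in which C7 carries the nitro group and C1, its double-bond partner, carries one hydrogen. Two bonds form, C5-C1 and O2-C7, and C5-N4 and C1-C7 each drop to a single bond. The product gains a second five-membered ring.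

The step drawn here, read from left to right, is a 1,3-dipolar cycloaddition of a nitrone to an alkene. The ring that holds the reacting double bond sits under the dipole's middle atom, and the group on that ring's reacting carbon points away from that atom.

From the structures alone, a forecaster reasoned that two alkene carbons must pyramidalize and the dipole must bend, which would make the step moderately demanding. The forecaster reasoned that the nitro group should lower the alkene's acceptor orbital and speed the step. It expected the substitution at C7, the ring and the lost conjugation of the nitro group to take back part of that gain. The forecaster reasoned that swapping two pi bonds for two new sigma bonds should be strongly exothermic. It expected the fused ring system and the lost conjugation to offset part of that.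

Now for a convention: unless something else is named, an energy here is an electronic energy at ωB97M-V/def2-TZVP on geometries from B3LYP-D3(BJ)/def2-SVP in the gas phase and a barrier is counted from the separated molecules. The calculation's answer to your question, on that footing, is a 14.4 kcal/mol barrier at ωB97M-V/def2-TZVP//B3LYP-D3(BJ)/def2-SVP in the gas phase, in electronic energy, above the separated molecules. The blind forecast of 14.0 kcal/mol for the barrier in electronic energy above the separated molecules at ωB97M-V/def2-TZVP//B3LYP-D3(BJ)/def2-SVP in the gas phase lies 0.4 kcal/mol under the calculated value and counts as a hit.

Now walk through the kinds of energy. The first stop is a 16.1 kcal/mol barrier at ωB97M-V/def2-TZVP//B3LYP-D3(BJ)/def2-SVP in the gas phase, in electronic energy with zero-point energy, above the separated molecules. Next comes a 15.4 kcal/mol barrier at ωB97M-V/def2-TZVP//B3LYP-D3(BJ)/def2-SVP in the gas phase, in enthalpy, above the separated molecules. The harmonic free energy brings a 29.9 kcal/mol barrier at ωB97M-V/def2-TZVP//B3LYP-D3(BJ)/def2-SVP in the gas phase, in free energy (harmonic, 1 atm), above the separated molecules. The treatment of low modes gives a 30.2 kcal/mol barrier at ωB97M-V/def2-TZVP//B3LYP-D3(BJ)/def2-SVP in the gas phase, in free energy (low modes after Grimme, 1 atm), above the separated molecules.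

A standard state says at what reference each molecule is counted: for dissolved molecules that reference is a fixed concentration, and for a gas it is a fixed pressure. Changing that reference gives a 28.0 kcal/mol barrier at ωB97M-V/def2-TZVP//B3LYP-D3(BJ)/def2-SVP in the gas phase, in free energy (harmonic, 1 M), above the separated molecules. With the low modes treated as before, the same change gives a 28.3 kcal/mol barrier at ωB97M-V/def2-TZVP//B3LYP-D3(BJ)/def2-SVP in the gas phase, in free energy (low modes after Grimme, 1 M), above the separated molecules.

The method can also change while the geometries stay. Level after level on the same structures (the saddle point and the minima on both sides, from B3LYP-D3(BJ)/def2-SVP), the barrier in electronic energy above the separated molecules in the gas phase reads 6.4 kcal/mol at B3LYP-D3(BJ)/def2-SVP, 17.4 kcal/mol at B3LYP/6-31G(d), 9.5 kcal/mol at M06-2X/6-31G(d), 11.8 kcal/mol at PBE0-D3(BJ)/def2-TZVP and 14.4 kcal/mol at ωB97M-V/def2-TZVP. Set against the geometry's own level, from B3LYP-D3(BJ)/def2-SVP to B3LYP/6-31G(d)//B3LYP-D3(BJ)/def2-SVP the barrier, counted from the separated molecules, rises by 11.0 kcal/mol; both barriers are in electronic energy in the gas phase. Likewise, from B3LYP-D3(BJ)/def2-SVP to M06-2X/6-31G(d)//B3LYP-D3(BJ)/def2-SVP the barrier, counted from the separated molecules, rises by 3.1 kcal/mol; both barriers are in electronic energy in the gas phase. The third comparison is this: from B3LYP-D3(BJ)/def2-SVP to PBE0-D3(BJ)/def2-TZVP//B3LYP-D3(BJ)/def2-SVP the barrier, counted from the separated molecules, rises by 5.4 kcal/mol; both barriers are in electronic energy in the gas phase.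

Last, where does the step lead? The path has a -34.9 kcal/mol reaction energy at ωB97M-V/def2-TZVP//B3LYP-D3(BJ)/def2-SVP in the gas phase, in electronic energy, between the minima at the two ends of the path. It also shows a -27.2 kcal/mol reaction energy at B3LYP-D3(BJ)/def2-SVP in the gas phase, in electronic energy, between the minima at the two ends of the path. The step has a -40.4 kcal/mol reaction energy at ωB97M-V/def2-TZVP//B3LYP-D3(BJ)/def2-SVP in the gas phase, in electronic energy, between the separate, relaxed molecules of the two sides. The blind forecast of -26.0 kcal/mol for the reaction energy in electronic energy between the separate, relaxed molecules of the two sides at ωB97M-V/def2-TZVP//B3LYP-D3(BJ)/def2-SVP in the gas phase lies 14.4 kcal/mol over the calculated value.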